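In `c1coc([C:2](COC/[CH:9]=[CH:6]/[CH:5]=[CH2:7])=[CH2:8])n1>>c1coc([C@@:2]23COC[C@H:9]2[CH:6]=[CH:5][CH2:7][CH2:8]3)n1` an oxazole ring is bonded to C2, through the ring carbon that stands between its oxygen and its nitrogen. C2 also carries a methylene group leading to the ether oxygen, and it has a double bond to the terminal carbon C8. Past the ether oxygen a second methylene group leads to C9. C9 starts a chain of four carbons, C9, C6, C5 and C7, with one double bond at C6-C9 and another at C7-C5, and C7 is a methylene end. So the open chain holds a diene at one end and an alkene bearing the oxazole ring at the other, and three atoms, carbon, oxygen, carbon, tie the two to each other. I read that as an intramolecular Diels-Alder reaction.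

Now match up the ends. C7-C8 forms between the two methylene ends. C9-C2 forms between the two carbons that the tether already joins. The new six-membered ring runs C2, C8, C7, C5, C6, C9 and holds one double bond, at C5-C6. The tether and C9-C2 close a second ring of five atoms with the ether oxygen in it, and the two rings share the C9-C2 bond. In the product as drawn, C2 is bonded to four carbons and bears no hydrogen, while C9 bears one hydrogen, and both are stereocentres. The oxazole ring is drawn alike on both sides of the arrow.

How high is the saddle point between the open chain and the fused rings?

Energies are electronic, at B3LYP-D3(BJ)/def2-SVP; the barrier is counted from the minimum at the reactant end of the path; each number in a solvent rests on single points at the gas-phase geometries and is set against the gas phase; 0.5 kcal/mol or less counts as about the same. The calculation finds a barrier of 18.5 kcal/mol in the gas phase for this ring closure. The conductor-like model lowers the barrier by 1.3 kcal/mol in acetonitrile and lowers it by 0.6 kcal/mol in toluene. SMD lowers the barrier by 1.4 kcal/mol in acetonitrile and lowers it by 0.6 kcal/mol in toluene. For each solvent the two continuum models, the conductor-like one and SMD, give barriers within 0.5 kcal/mol of each other. The charges are IAO charges. The labelled atoms are C2 and C8 of the alkene and C9, C6, C5 and C7 of the diene, and at them C7-C8 and C9-C2 form, C5-C6 rises to a double bond, and C7-C5, C6-C9 and C8-C2 each drop to a single bond. The labelled atoms bear about as much charge, whatever its sign, at the transition state as at the reactant end of the path. Take 100 steps computed alike whose labelled atoms bear about as much charge, signs aside, at the transition state: acetonitrile in the conductor-like model lowers the barrier in 47 of them, leaves it about the same in 35 and raises it in 18; this step is among the 47 with the lower barrier; in SMD acetonitrile lowers this step's barrier.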